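`CC(C)(C)[C:7]#[N+:8][CH2-:9].C[C:3]#[C:2]Br`

Two bonds have to be made here: C7-C2 forms and C9-C3 forms. Nothing has to be cut outright. The partners are `CC(C)(C)[C:7]#[N+:8][CH2-:9]`, which carries a tert-butyl group on C7 and a formal negative charge on the methylene carbon C9, and the bromoalkyne `C[C:3]#[C:2]Br`, with bromine on C2 and a methyl group on C3. C7, N8 and C9 make up the three-atom chain of one partner, C2 and C3 the two-atom unit of the other, so joining both ends closes a five-membered ring. The product is `CC(C)(C)[C:7]1=[N:8][CH2:9][C:3](C)=[C:2]1Br`. In it the tert-butyl carbon is bonded to the brominated carbon, and the methylene carbon is bonded to the methyl-bearing one. As drawn, C2-C3 drops to a double bond from the triple bond of the alkyne, and C7-N8 also drops from a triple to a double bond.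

What does a chemist want to know about such a ring closure? How high is the barrier? Where on the path does the transition state lie? Do the two new bonds change together or one after the other?

A word on conventions is needed at this point: energies are given in electronic energy at B3LYP-D3(BJ)/def2-SVP in the gas phase, unless something else is named, and a barrier is counted from the complex of the two partners, and bond orders are Wiberg bond orders in the IAO basis.

Now the height of the climb. The path itself has a barrier in electronic energy above the complex of the two partners at B3LYP-D3(BJ)/def2-SVP in the gas phase that comes to 12.0 kcal/mol. On the same geometries the second method yields a barrier in electronic energy above the complex of the two partners at ωB97M-V/def2-TZVP//B3LYP-D3(BJ)/def2-SVP in the gas phase that comes to 13.9 kcal/mol. As for the place of the top, the transition state comes at 25% of the stretch of the path in which the bonds change.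

Next, walk along the path beyond the top and look at both carbon-carbon gaps side by side, the one at the tert-butyl end and the one at the methylene end. The things to read are the two distances, the two bond orders and the energy that goes with them. In the calculation, 51% into the stretch of the path in which the bonds change, the electronic energy at B3LYP-D3(BJ)/def2-SVP in the gas phase stands at 1.9 kcal/mol above the complex of the two partners; C7-C2 is 2.19 Å long (bond order 0.50), C9-C3 is 2.25 Å long (0.49).

That leaves the question of sequence, which is asked of the whole path and not of a single point on it. The computed bond orders settle it: along the path C9-C3 and C7-C2 change together.

Finally, go to the product end, where the five-membered ring is closing. Look again at the same two contacts and at where the energy now stands relative to the starting complex. There, 98% into the stretch of the path in which the bonds change, the electronic energy at B3LYP-D3(BJ)/def2-SVP in the gas phase stands at 67.2 kcal/mol below the complex of the two partners; C7-C2 is 1.66 Å long (bond order 0.97), C9-C3 is 1.56 Å long (0.97).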